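The molecule is an N-hydroxy acetamide whose nitrogen also carries a tert-butyl group; the product is an oxime-type imidate in which the tert-butyl group sits on the former carbonyl oxygen. The whole step is `C[C:8](=[O:4])[N:9](O)[C:1](C)(C)C>>C/[C:8]([O:4][C:1](C)(C)C)=[N:9]\O`. The bond C1-O4 forms and the bond C1-N9 breaks, and the reacting atoms form a ring of four atoms at the transition state.

Reactant end of the path, transition state, product end: in that order, the Wiberg orders (IAO basis, at B3LYP-D3(BJ)/def2-SVP) of the bonds that change: C1-O4 0.00, 0.28, 0.87; C1-N9 0.92, 0.25, 0.00; C8-N9 1.17, 1.49, 1.72; C8-O4 1.71, 1.41, 1.09.

The quaternary carbon of the tert-butyl group is the atom that both of these bonds share. For its two bonds the calculation finds that at the transition state C1-N9, which breaks, has gone through 73% of its change in bond order, the most among the bonds that form or break, and C1-O4, which forms, through 32%, the least.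

The IAO charges on the labelled atoms, at B3LYP-D3(BJ)/def2-SVP, in e, again at the reactant end of the path, the transition state and the product end: C1 0.15, 0.26, 0.25; N9 -0.06, -0.25, -0.22; C8 0.42, 0.38, 0.33; O4 -0.48, -0.51, -0.34.

N9 is the nitrogen that bears the hydroxyl group and is joined to the acetyl carbon C8. In the computed charges, among the labelled atoms N9 has become more negative by 0.19 e on the way to the transition state, more than any other.

C1 is the central carbon of the tert-butyl group, with three methyl groups next to it. At this carbon, on the way to the transition state C1 has become more positive by 0.11 e: the largest such shift among the labelled atoms.

Summed without regard to sign, the charge on the labelled atoms is larger at the transition state than at either end of the path.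

Reactant end of the path, transition state, product end: in that order, the sum of the Wiberg orders of the changing bonds that end at one atom: N9 (C1-N9 and C8-N9): 2.09, 1.74, 1.72, the transition state's neither the lowest nor the highest of the three by as much as 0.10; C1 (C1-O4 and C1-N9): 0.92, 0.53, 0.87, the transition state's the lowest of the three.

For the passage of the tert-butyl group from nitrogen to oxygen through the four-membered ring, the computed path has a 65.6 kcal/mol barrier in electronic energy above the minimum at the reactant end of the path at ωB97M-V/def2-TZVP//B3LYP-D3(BJ)/def2-SVP in the gas phase.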